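How does this step rearrange its atoms, and how far does its barrier depend on the kind of calculation behind it?

To begin with, read the groups on the reacting atoms off the drawing: `CN([CH:5]=[O:1])[C:8]1([OH:9])N[C:7]1(C)C>>CN1[CH:5]([OH:1])[C:7](C)(C)N[C:8]1=[O:9]`. In this step, as in every member of its class, a carbon-carbon bond forms, a hydrogen-oxygen bond forms, a carbon-carbon bond breaks, a hydrogen-oxygen bond breaks, a carbon-oxygen single bond becomes a double bond and a carbon-oxygen double bond becomes a single bond; the members are steps that start from one molecule, all from two public data sets and recomputed here. In the steps of one class the same bonds change and the same ones share an atom; the members have at most 10 non-hydrogen atoms.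

The reactant `CN([CH:5]=[O:1])[C:8]1([OH:9])N[C:7]1(C)C` is built on a three-membered ring of C7, C8 and a nitrogen bearing one hydrogen. C7 carries two methyl groups. C8 carries the hydroxyl group, O9 with H9, and a second nitrogen outside the ring. That second nitrogen bears a methyl group and a formyl group, whose carbon is C5, with its hydrogen and its double bond to O1. C5 and C8 are linked through this one nitrogen.

Now the changes. C7-C8 breaks, and the three-membered ring opens. C7-C5 forms, joining C7 to the formyl carbon. H9 passes between the oxygens: O9-H9 breaks and O1-H9 forms. C8-O9 rises to a double bond, and C5-O1 drops to a single bond. At the saddle point C5, O1, H9, O9, C8 and C7 form a ring of six atoms. New in the product `CN1[C:8](=[O:9])N[C:7](C)(C)[CH:5]1[OH:1]` is a five-membered ring of C5, C7, the nitrogen with its hydrogen, C8 and the methyl-bearing nitrogen. C8 is now a carbonyl carbon between the two nitrogens, C5 bears the hydroxyl group of O1 and the former H9, and C7 bears C5 where it bore C8.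

Gas phase, electronic energies, barriers from the minimum at the reactant end of the path; the geometries come from B3LYP-D3(BJ)/def2-SVP. From M06-2X/def2-TZVP to ωB97M-V/def2-TZVP this step's barrier goes from 64.9 kcal/mol to 65.3 kcal/mol: by +0.4 kcal/mol. The class's own record, 178 steps computed alike: a median move of +0.4 kcal/mol, eight of ten from -0.5 kcal/mol to +2.2 kcal/mol: this step lies inside that span. The class's median move is small, +0.4 kcal/mol, so it is the allowance that counts; the barrier at ωB97M-V/def2-TZVP of a next step computed alike is estimated by its barrier at M06-2X/def2-TZVP with the class's median added, give or take 1.8 kcal/mol: the sum lay that near in eight of ten or more of the steps counted. With nothing added this step's barriers at M06-2X/def2-TZVP and at ωB97M-V/def2-TZVP lie 0.4 kcal/mol apart; adding the median gives 65.3 kcal/mol and leaves 0.0 kcal/mol: within the allowance. The 178 steps counted include this step.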